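`[CH:9]#[N+:5][O-:7].C[C:1](c1ncco1)=[S:3]`

C9-S3 and O7-C1 are the two bonds to make in `[CH:9]#[N+:5][O-:7].C[C:1](c1ncco1)=[S:3]>>C[C@@:1]1(c2ncco2)[O:7][N:5]=[CH:9][S:3]1`.

As drawn, from left to right, this step is a 1,3-dipolar cycloaddition of a nitrile oxide to a thiocarbonyl group.

What are the two molecules on the left? `[CH:9]#[N+:5][O-:7]` is the nitrile oxide: a chain of C9, N5 and O7, with a hydrogen on C9, a formal plus charge on N5 and a formal minus charge on O7. `C[C:1](=[S:3])c1ncco1` is the thiocarbonyl partner. Its C1 is double-bonded to S3 and carries a methyl group and an oxazole ring, joined through the ring carbon that lies between the ring's oxygen and nitrogen.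

What stands on the right? There is one molecule, `C[C@@:1]1(c2ncco2)[O:7][N:5]=[CH:9][S:3]1`, with no formal charges. Its new ring has five atoms, in the order C1, O7, N5, C9, S3.

What is gone from the drawing? No pair of atoms comes apart. S3-C1 drops to a single bond. C9-N5 is drawn triple on the left and double on the right.

What sits at the reacting carbons in the product? C1 bears four different groups: O7, S3, the methyl group and the oxazole ring. It is drawn as a stereocentre with one configuration. C9 bears one hydrogen.

The energies are electronic, in the gas phase; by reaction energy is meant the difference between the separate, relaxed molecules of the two sides; one set of geometries, optimised at B3LYP-D3(BJ)/def2-SVP, serves both levels. This step's reaction energy is -29.6 kcal/mol at B3LYP/def2-SVP and -35.1 kcal/mol at B3LYP-D3(BJ)/def2-SVP, a shift of -5.5 kcal/mol. Over 71 counted steps of this class, the shift has a median of -6.8 kcal/mol, eight of ten from -7.9 kcal/mol to -5.3 kcal/mol; this step, one of those counted, lies inside that span. For a further step of this class, the estimate of the reaction energy at B3LYP-D3(BJ)/def2-SVP is the value at B3LYP/def2-SVP less 6.8 kcal/mol, give or take 1.5 kcal/mol, as far as that span reaches from the median; it is the shift's spread that the margin measures: how near either level comes to the true value is another matter. For this step the rule yields -29.6 kcal/mol less 6.8 kcal/mol, that is -36.4 kcal/mol; the calculation at B3LYP-D3(BJ)/def2-SVP has -35.1 kcal/mol; the difference, 1.3 kcal/mol, is inside the margin. On the same geometries the more reliable ωB97M-V/def2-TZVP gives this step a reaction energy of -43.5 kcal/mol.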